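Study note on one step, straight from the drawing: `CC(=O)/[CH:9]=[N+:3](/C)[O-:1].FC(F)(F)C(F)(F)[CH:6]=[CH2:7]>>CC(=O)[C@H:9]1[N:3](C)[O:1][C@H:6](C(F)(F)C(F)(F)F)[CH2:7]1`. C9 carries the acetyl group, joined through its carbonyl carbon, and one hydrogen, and it is double-bonded to N3. N3 also carries a methyl group and O1, and O1 has no other neighbour. On the other partner, C6 carries the pentafluoroethyl group and one hydrogen, and C7 is a methylene end. All five fluorine atoms sit in that pentafluoroethyl group: two on the carbon joined to C6, three on the terminal carbon. As drawn, from left to right, this step is a 1,3-dipolar cycloaddition of a nitrone to an alkene.

The nitrone on the left is neutral overall, with a formal plus charge on N3 and a formal minus charge on O1. The alkene beside it has its one double bond between C6 and C7. The product on the right is a single molecule holding every atom of both partners, built on a saturated ring of five atoms that runs O1, N3, C9, C7, C6 and back to O1. Two bonds form: C9-C7 and O1-C6. C9-N3 drops to a single bond, and C7-C6 drops to a single bond. The formal charges are gone on the product side. C9, C7 and C6 each have four neighbours in the product, and N3 has three: C9, O1 and the methyl carbon. C9 and C6 are stereocentres, each drawn with a defined configuration.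

One set of geometries, optimised at B3LYP-D3(BJ)/def2-SVP, serves both levels; the comparison is of electronic energies in the gas phase; by reaction energy is meant the difference between the separate, relaxed molecules of the two sides. The reaction energy of this step is -32.5 kcal/mol at M06-2X/def2-TZVP, -34.4 kcal/mol at ωB97M-V/def2-TZVP; the shift is -1.9 kcal/mol. Over 482 counted steps of this class, the shift has its median at -1.6 kcal/mol; -2.5 kcal/mol to -0.8 kcal/mol holds eight of ten; this step, one of those counted, lies inside that span. Given a further step of the class, the reaction energy at ωB97M-V/def2-TZVP is estimated as the one at M06-2X/def2-TZVP less 1.6 kcal/mol, allowing 0.9 kcal/mol (how far the span above reaches from its median); the margin is on the shift between the two levels alone, not on how accurate either level is. For this step the rule yields -32.5 kcal/mol less 1.6 kcal/mol, that is -34.1 kcal/mol; the value computed at ωB97M-V/def2-TZVP is -34.4 kcal/mol; the difference, 0.3 kcal/mol, is inside the margin.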